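`C[S:5]CC1OCCO1.C[CH:8](C)[Br:3]`

S5-C8 has to be made and C8-Br3 has to be broken in `C[S:5]CC1OCCO1.C[CH:8](C)[Br:3]>>C[S@+:5](CC1OCCO1)[CH:8](C)C.[Br-:3]`. As drawn, from left to right, this step is a bimolecular alkylation of a sulfide by an alkyl halide to a sulfonium salt. Trust nothing yet, and read the drawing atom by atom. On the left, S5 carries a methyl group and a methylene group, and that methylene group is joined to a five-membered ring that holds two oxygen atoms. Both ring oxygen atoms are bonded to the ring carbon that carries the methylene group, and the other two ring atoms are carbon atoms. Neither oxygen atom appears among the bonds that change. In the second molecule, C8 is bonded to two methyl groups, one hydrogen and Br3. On the right, S5 carries three carbon groups and a formal positive charge, and C8 is now one of those groups. Br3 stands alone as bromide with a formal negative charge. The ring stands unchanged on both sides, as do the methyl groups on C8. S5, C8 and Br3 are the three atoms whose partners change.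

A drawing of the two ends gives no heights and no distances, and a sceptic asks for both. Two terms need pinning down at the outset. By bond order is meant the Wiberg bond order in the IAO basis. Unless something else is named, an energy here is an electronic energy at B3LYP-D3(BJ)/ma-def2-SVP (with p functions on hydrogen) in a conductor-like polarizable continuum model of acetonitrile, and a barrier is counted from the complex of the two partners; the geometries were optimised in that medium too. The path runs in one stage.

How far is S5 from C8 at the opening point of the stretch, and how far is Br3 from C8? At 4% of the stretch of the path in which the bonds change the electronic energy at B3LYP-D3(BJ)/ma-def2-SVP (with p functions on hydrogen) in a conductor-like polarizable continuum model of acetonitrile is 6.1 kcal/mol above the complex of the two partners, with S5-C8 at 3.16 Å (bond order 0.02), C8-Br3 at 2.22 Å (0.80). C8 stays the atom to watch, bonded to Br3 on the left of the arrow and to S5 on the right.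

Where on the way does the transition state lie? The transition state comes at 48% of the stretch of the path in which the bonds change. How far have the two bond changes come at that point? Judged by how far the bond changes have come at the transition state, 47% on average (under 40% early, over 60% late), the transition state is central; the per cent of the stretch says where it lies on the way, which is another measure. The height comes next. How high is the top? The calculation finds a barrier of 16.0 kcal/mol in electronic energy above the complex of the two partners at B3LYP-D3(BJ)/ma-def2-SVP (with p functions on hydrogen) in a conductor-like polarizable continuum model of acetonitrile. Beside it stands a barrier of 22.2 kcal/mol in electronic energy above the complex of the two partners at ωB97M-V/def2-TZVP//B3LYP-D3(BJ)/ma-def2-SVP (with p functions on hydrogen) in a conductor-like polarizable continuum model of acetonitrile.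

Now S5-C8 and C8-Br3 once more: what lengths and bond orders do they have beyond the top? At 76% of the stretch of the path in which the bonds change the electronic energy at B3LYP-D3(BJ)/ma-def2-SVP (with p functions on hydrogen) in a conductor-like polarizable continuum model of acetonitrile is 10.6 kcal/mol above the complex of the two partners, with S5-C8 at 2.33 Å (bond order 0.63), C8-Br3 at 3.01 Å (0.09). Finished there? At 76% of that stretch the path is not yet at its end: the energy there lies 18.9 kcal/mol above the minimum at the product end of the path. The step comes with a reaction energy of -8.3 kcal/mol in electronic energy between the minima at the two ends of the path at B3LYP-D3(BJ)/ma-def2-SVP (with p functions on hydrogen) in a conductor-like polarizable continuum model of acetonitrile.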